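A: Read the drawings first. `O=[c:7]1[o:6][c:5](-c2ccccn2)[n:3][s:8]1` and `O=[c:7]1[o:6][c:5](-c2ccccc2Cl)[n:3][s:8]1` share one five-membered ring made of C5, N3, S8, C7 and O6, with a carbonyl oxygen on C7. The two differ in the group on C5: a 2-pyridyl group in one, a 2-chlorophenyl group in the other.

B: And what happens to that ring?

A: C5-O6 breaks and S8-C7 breaks, so carbon dioxide leaves with C7 and O6. The chain of C5, N3 and S8 stays behind on the ring substituent. For the 2-pyridyl case the whole change reads `O=[c:7]1[o:6][c:5](-c2ccccn2)[n:3][s:8]1>>O=[C:7]=[O:6].c1ccc([C:5]#[N+:3][S-:8])nc1`.

B: So the varied group sits directly on an atom that loses a bond. What would one expect from the structures?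

A: The forecaster reasoned that the ortho chlorine would push the phenyl ring out of the plane of the heterocycle. It reasoned that this twist would weaken conjugation with the emerging fragment. The forecaster pictured the 2-pyridyl group lying coplanar and conjugating with C5 and N3 along the path. It argued that the electron-poor pyridine ring should help delocalize the charge in the emerging dipole. The forecaster expected a mild repulsion from the pyridyl nitrogen lone pair to raise that reactant slightly. The forecaster concluded that the 2-pyridyl member would have the lower barrier and that a gap of definite size would separate the two. Energies are given in electronic energy at ωB97M-V/def2-TZVP//B3LYP-D3(BJ)/def2-SVP in the gas phase, unless something else is named, and a barrier is counted from the reactant at its lowest located minimum. As to the direction of the effect, the blind forecast that the 2-pyridyl member would have the lower barrier does not hold: the barrier in electronic energy above the reactant at its lowest located minimum at ωB97M-V/def2-TZVP//B3LYP-D3(BJ)/def2-SVP in the gas phase for the 2-chlorophenyl member, 38.3 kcal/mol, is lower than that for the 2-pyridyl member, 41.8 kcal/mol. The blind forecast of 1.5 kcal/mol for the gap by which the 2-pyridyl member would lie below the other, both barriers taken in electronic energy above the reactant at its lowest located minimum at ωB97M-V/def2-TZVP//B3LYP-D3(BJ)/def2-SVP in the gas phase, came out 5.0 kcal/mol too large.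

B: Set the two barriers side by side, starting from the 2-pyridyl member.

A: The barrier in electronic energy above the reactant at its lowest located minimum at ωB97M-V/def2-TZVP//B3LYP-D3(BJ)/def2-SVP in the gas phase of the 2-pyridyl member lies 3.5 kcal/mol above that of the 2-chlorophenyl member.

B: Now the transition states. Which bond comes up for inspection?

A: The group stands on C5. The bond to ask about is C5-O6, and then S8-C7. By bond order is meant the Wiberg bond order in the IAO basis, by charge the IAO charge, at B3LYP-D3(BJ)/def2-SVP. At the transition state of the 2-pyridyl member, S8-C7 is less advanced than C5-O6. C5-O6 is further along than S8-C7 at the transition state of the 2-chlorophenyl member.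

B: Where on the path do these saddle points sit?

A: The transition state is late in both members.

B: What of the charges on the reacting atoms, and the evenness of the bond changes?

A: The two members are about the same in the mean share of their change in bond order that the two breaking bonds have made, the charge on C5, the charge on S8, the charge on C7, the charge on O6 and the synchronicity, all at the transition state.

B: Where does the step end?

A: The reaction energy in electronic energy between the separate, relaxed molecules of the two sides at ωB97M-V/def2-TZVP//B3LYP-D3(BJ)/def2-SVP in the gas phase for the 2-chlorophenyl member, 17.9 kcal/mol, is lower than that for the 2-pyridyl member, 22.0 kcal/mol.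

B: Is there a second pair of barriers to set beside the first?

A: The barrier in electronic energy above the reactant at its lowest located minimum at B3LYP-D3(BJ)/def2-SVP in the gas phase for the 2-chlorophenyl member, 31.0 kcal/mol, is lower than that for the 2-pyridyl member, 34.0 kcal/mol.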